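`O=[N+]([O-])c1cccc([C:8]#[N+:7][S-:4])c1.CS[CH:6]=[CH2:9]`

Two bonds have to be made, C8-C9 and S4-C6. Take the drawing at its word and no further: `O=[N+]([O-])c1cccc([C:8]#[N+:7][S-:4])c1.CS[CH:6]=[CH2:9]>>CS[C@H:6]1[S:4][N:7]=[C:8](c2cccc([N+](=O)[O-])c2)[CH2:9]1`. As drawn, from left to right, this step is a 1,3-dipolar cycloaddition of a nitrile sulfide to an alkene.

Read the left side with care. In `O=[N+]([O-])c1cccc([C:8]#[N+:7][S-:4])c1` the chain runs from C8 through N7 to S4, with a formal positive charge on N7 and a formal negative charge on S4. C8 also bears the benzene ring with its nitro group. In `[CH2:9]=[CH:6]SC` C6 bears the methylsulfanyl group, and C9 is the methylene end.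

Now the right side. The product `CS[C@@H:6]1[CH2:9][C:8](c2cccc([N+](=O)[O-])c2)=[N:7][S:4]1` has a five-membered ring. C6 is bonded there to two sulfur atoms, S4 and the one of the methylsulfanyl group, and C9 is joined to both C6 and C8 as a ring methylene. The formal charges on N7 and S4 are gone. No bond is drawn as breaking outright, yet C9-C6 drops to a single bond, and C8-N7, drawn triple on the left, is drawn double on the right. That much is bookkeeping. Everything else has to come from the calculation, and its terms need fixing at the outset.

Barriers are counted from the complex of the two partners; unless something else is named they are given in electronic energy, in the gas phase, at B3LYP-D3(BJ)/def2-SVP. The charges are IAO charges and the bond orders are of Wiberg's kind, in the IAO basis.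

Where does the transition state lie? The transition state lies at 27% of the stretch of the path in which the bonds change. How long are C8-C9 and S4-C6 at that point? At 27% of the stretch of the path in which the bonds change the electronic energy at B3LYP-D3(BJ)/def2-SVP in the gas phase is 11.3 kcal/mol above the complex of the two partners, with C8-C9 at 2.22 Å (bond order 0.29), S4-C6 at 3.05 Å (0.17).

How high is the barrier itself? The calculation finds a barrier in electronic energy above the complex of the two partners at B3LYP-D3(BJ)/def2-SVP in the gas phase that comes to 11.3 kcal/mol. Beside it stands a barrier in electronic energy above the complex of the two partners at ωB97M-V/def2-TZVP//B3LYP-D3(BJ)/def2-SVP in the gas phase that comes to 14.7 kcal/mol.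

Is this transition state early or late? Judged by how far the bond changes have come, the transition state is early.

Do C8-C9 and S4-C6 change at one time, or one after the other? Along the path S4-C6 lags behind C8-C9. The path has a single stage.

At what point is C8-C9 half changed? C8-C9 is half changed at 37% of the stretch of the path in which the bonds change. And S4-C6? S4-C6 is half changed at 55% of that stretch.

And further on, how do C8-C9 and S4-C6 stand? At 99% of the stretch of the path in which the bonds change the electronic energy at B3LYP-D3(BJ)/def2-SVP in the gas phase is 29.8 kcal/mol below the complex of the two partners, with C8-C9 at 1.53 Å (bond order 0.98), S4-C6 at 2.07 Å (0.85).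

The point at 99% of that stretch is not the path's end: its energy stands 6.4 kcal/mol above the minimum at the product end of the path. For the whole step the calculation gives a reaction energy in electronic energy between the minima at the two ends of the path at B3LYP-D3(BJ)/def2-SVP in the gas phase that comes to -36.2 kcal/mol. B3LYP-D3(BJ)/def2-SVP puts this step's reaction energy too high: on the same geometries ωB97M-V/def2-TZVP gives -46.5 kcal/mol.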